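The bonds to name in `CC[C@@H:2](C=O)[CH2:7][O:9][CH:3]=[O:4]>>CC[C:2](C=O)=[CH2:7].[O:9]=[CH:3][OH:4]` are these: H2-O4 has to form, while H2-C2 and C7-O9 have to break. Compare the two sides again and you find more. C2-C7 rises to a double bond, O9-C3 rises to a double bond, and C3-O4 drops to a single bond. H2 has moved from C2 to O4, and one molecule has become two. At the transition state the reacting atoms form a ring of six atoms. As drawn, from left to right, this step is an ester pyrolysis (syn elimination of an acid from a carboxylic or carbonic ester).

How high is the pass over that saddle point? Is "the barrier" one number or several? And from where do you count it? Let us fix a convention before any energy: energies are given in electronic energy at ωB97M-V/def2-TZVP//B3LYP-D3(BJ)/def2-SVP in the gas phase and a barrier is counted from the reactant at its lowest located minimum, unless something else is named. Your first number is a 44.7 kcal/mol barrier at ωB97M-V/def2-TZVP//B3LYP-D3(BJ)/def2-SVP in the gas phase, in electronic energy, above the reactant at its lowest located minimum.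

What happens with zero-point energy? You get a 40.6 kcal/mol barrier at ωB97M-V/def2-TZVP//B3LYP-D3(BJ)/def2-SVP in the gas phase, in electronic energy with zero-point energy, above the reactant at its lowest located minimum. And enthalpy? Here the same saddle point carries a 40.5 kcal/mol barrier at ωB97M-V/def2-TZVP//B3LYP-D3(BJ)/def2-SVP in the gas phase, in enthalpy, above the reactant at its lowest located minimum. Now free energy: the calculation arrives at a 40.9 kcal/mol barrier at ωB97M-V/def2-TZVP//B3LYP-D3(BJ)/def2-SVP in the gas phase, in free energy (harmonic, 1 atm), above the reactant at its lowest located minimum. What about the low modes? With their separate treatment you have a 40.7 kcal/mol barrier at ωB97M-V/def2-TZVP//B3LYP-D3(BJ)/def2-SVP in the gas phase, in free energy (low modes after Grimme, 1 atm), above the reactant at its lowest located minimum.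

A standard state is the agreed reference concentration of the dissolved species at which a free energy is quoted. Which numbers belong to that other reference? The harmonic treatment carries a 40.9 kcal/mol barrier at ωB97M-V/def2-TZVP//B3LYP-D3(BJ)/def2-SVP in the gas phase, in free energy (harmonic, 1 M), above the reactant at its lowest located minimum. The low-mode treatment carries a 40.7 kcal/mol barrier at ωB97M-V/def2-TZVP//B3LYP-D3(BJ)/def2-SVP in the gas phase, in free energy (low modes after Grimme, 1 M), above the reactant at its lowest located minimum. Put as a shift, at B3LYP-D3(BJ)/def2-SVP in the gas phase, free energy (low modes after Grimme, 1 M) in place of electronic energy lowers the barrier, counted from the reactant at its lowest located minimum, by 4.0 kcal/mol.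

Now the starting point of the count. The path has a minimum at its own reactant end, a starting point in its own right. Your count from there is a 44.7 kcal/mol barrier at ωB97M-V/def2-TZVP//B3LYP-D3(BJ)/def2-SVP in the gas phase, in electronic energy, above the minimum at the reactant end of the path.

Where does the step lead? This step has a 9.9 kcal/mol reaction energy at B3LYP-D3(BJ)/def2-SVP in the gas phase, in electronic energy, between the minima at the two ends of the path. The same step has a 10.7 kcal/mol reaction energy at ωB97M-V/def2-TZVP//B3LYP-D3(BJ)/def2-SVP in the gas phase, in electronic energy, between the minima at the two ends of the path.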